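`CC(C)[C:3]1=[CH:1]CCC[C@H:2]1[N:8]=[N+:7]=[N-:9]`

An azide group sits on C2 of a six-membered carbon ring, an isopropyl group sits on the neighbouring C3, and C3 carries the ring double bond to C1: `CC(C)[C:3]1=[CH:1]CCC[C@H:2]1[N:8]=[N+:7]=[N-:9]>>CC(C)[C:3]1=[CH:2]CCC[C@@H:1]1[N:9]=[N+:7]=[N-:8]`.

The step drawn here, read from left to right, is a [3,3]-sigmatropic shift of an allylic azide (Winstein rearrangement). The two sides of this step are mirror images of one molecule, which a drawing without stereo marks does not show: the step is degenerate.

C1 and C2 each bear one hydrogen, and three methylene groups link them to complete the ring. C3 bears no hydrogen. The azide chain runs N8, N7, N9, with N8 attached to C2, a formal plus charge on N7 and a formal minus charge on N9. The reacting atoms make up two stretches of three: C2, C3 and C1 on the carbon side, and N8, N7 and N9 on the nitrogen side. In the step, the N8-C2 bond breaks and the new N9-C1 bond forms. C3-C1 drops to a single bond, and C2-C3 rises to a double bond. In the product, N9 is the nitrogen attached to the ring, at C1, and N8 is the outer end of the chain, with the formal minus charge. C1 bears one hydrogen beside the azide, and C2 bears one hydrogen at the double bond.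

One level serves throughout, B3LYP-D3(BJ)/def2-SVP, and the energies are electronic; a solvent model enters by single points alone, on the geometries optimised in the gas phase; each barrier stands above the reactant at its lowest located minimum. This step's barrier stands at 23.8 kcal/mol in the gas phase and at 21.5 kcal/mol in a conductor-like polarizable continuum model of acetonitrile; that makes a shift of -2.3 kcal/mol. Taking the 140 counted steps of the class together, this change of medium moves the barrier by -1.7 kcal/mol in the median; -2.6 kcal/mol to -0.7 kcal/mol covers eight of ten steps; this step is not one of the counted; it lies within that span; most steps with a note of their own were left out of such counts, and so was this one. When a further step of the class is taken up, the estimate of the barrier in the conductor-like model of acetonitrile is the value in the gas phase less 1.7 kcal/mol, the margin being 1.0 kcal/mol, the farthest that the span runs from its median; the margin tells how well the one medium's barrier can stand in for the other's, nothing on the continuum model's accuracy; at 1.0 kcal/mol the margin is over half of the median's 1.7 kcal/mol: the rule says which way the barrier shifts rather than how far. For the step at hand, 23.8 kcal/mol less 1.7 kcal/mol gives 22.1 kcal/mol, beside 21.5 kcal/mol computed in the conductor-like model of acetonitrile; the two lie 0.6 kcal/mol apart, inside the margin; had nothing been taken off, 2.3 kcal/mol would lie between the two.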